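`[CH:6]#[N+:4][O-:3].CC[C:7]#[C:8]C>>CC[c:7]1[o:3][n:4][cH:6][c:8]1C`

`C1CC1[C:6]#[N+:4][O-:3].CC[C:7]#[C:8]C>>CC[c:7]1[o:3][n:4][c:6](C2CC2)[c:8]1C`

Each of the two reactions drawn here, read from left to right, is a 1,3-dipolar cycloaddition of a nitrile oxide to an alkyne.

Same in the hydrogen member and the cyclopropyl member: the alkyne partner, an internal alkyne with its triple bond at C7-C8, an ethyl group on C7 and a methyl group on C8. Also the same: the reacting chain of the nitrile oxide, C6, N4, O3, with C6-N4 drawn as a triple bond, the formal positive charge on N4 and the formal negative charge on O3.

Bonds, for both reactions: two form, C6-C8 and O3-C7. No bond breaks as drawn. C6-N4 and C7-C8 are triple bonds on the reactant side and bonds of the new ring on the product side.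

The one thing changed is the group on C6. In the hydrogen member, C6 carries a hydrogen atom. In the cyclopropyl member, C6 carries a cyclopropyl group, attached through one of its three ring carbons. Note for later: that group sits directly on a reacting atom, one that takes on a new bond.

Products: each is a neutral isoxazole, a five-membered ring running O3, N4, C6, C8, C7. The ethyl group stays on C7, next to O3, and the methyl group stays on C8. C6 keeps its hydrogen atom or its cyclopropyl group.

At 1.0 kcal/mol or less a gap counts as too close to call; no structure is optimised anew in the solvent model: the geometries are the gas-phase ones; the barriers are told in electronic energy, all of them at B3LYP-D3(BJ)/def2-SVP; for either member a barrier is the height above the separated molecules.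

The hydrogen member comes to a barrier of 13.6 kcal/mol in the gas phase, the cyclopropyl member to one of 12.1 kcal/mol: the two lie 1.5 kcal/mol apart, and the cyclopropyl member has the lower barrier.

The hydrogen member's barrier stands at 15.5 kcal/mol and the cyclopropyl member's at 14.0 kcal/mol in a conductor-like polarizable continuum model of acetonitrile: the two lie 1.5 kcal/mol apart, and the cyclopropyl member has the lower barrier.

The barriers move by +1.9 kcal/mol for the hydrogen member and by +1.9 kcal/mol for the cyclopropyl member between the gas phase and the conductor-like model of acetonitrile: taken as the cyclopropyl member's barrier less the hydrogen member's, the gap is -1.5 kcal/mol before the change and after, no move to the tenth.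

With 101 pairs of 82 reactions of this class counted, a gap moves by 0.3 kcal/mol in the median where a barrier moves by 2.0 kcal/mol (sizes alone), and by 0.9 kcal/mol or less in eight pairs of ten; where the gap is called in the gas phase, in 51 pairs, the order holds in the conductor-like model of acetonitrile in 43, turns in none and is too close to call in 8; the count holds this pair too.

As for a further pair of this class, the gap in the conductor-like model of acetonitrile is usually found within 0.9 kcal/mol of the gap in the gas phase; a barrier by itself moves by 2.0 kcal/mol in the median, at least twice as far as a gap (0.3 kcal/mol); how true the continuum model is lies outside these numbers.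

The gap of this pair moves by 0.0 kcal/mol, which lies within the 0.9 kcal/mol of eight in ten; and the order stands: the lower barrier is the cyclopropyl member's in the gas phase and in the conductor-like model of acetonitrile.

How often such an estimate holds was counted on some computed cases of the class; for further cases it may hold less often.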